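`Br[C:7]#[N+:5][O-:3].C[C:6](C)=[CH:9]C=O`

Five atoms make up the ring in which the bonds change at the saddle point: O3, N5 and C7 of `[O-:3][N+:5]#[C:7]Br`, and C9 and C6 of `C[C:6](C)=[CH:9]C=O`. As drawn, the three-atom partner carries a bromine on C7, a formal positive charge on N5 and a formal negative charge on O3. The alkene partner carries two methyl groups on C6, and on C9 a hydrogen and the aldehyde group. In the product `C[C:6]1(C)[O:3][N:5]=[C:7](Br)[C@H:9]1C=O` the bond C7-C9 forms and the bond O3-C6 forms, so the carbon end of the three-atom unit is joined to the carbon that bears the aldehyde, and the oxygen end to the dimethyl carbon. C7-N5 drops to a double bond and C9-C6 drops to a single bond. In the transition state the aldehyde carbonyl group is s-cis to the reacting C9-C6 double bond.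

The saddle point and the minima on both sides of it were optimised at B3LYP-D3(BJ)/def2-SVP in the gas phase; every other level discussed below is a single point on those structures. What is open, then, is a matter of bookkeeping that any reader of a quoted barrier faces. How high is the barrier of this step, and by how much does the number differ when the level is exchanged while the structures are kept? As for convention, energies are given in electronic energy at B3LYP-D3(BJ)/def2-SVP in the gas phase, unless something else is named, and a barrier is counted from the separated molecules.

The differences come before the values, beginning with a change of basis set alone: set against B3LYP-D3(BJ)/def2-SVP, B3LYP-D3(BJ)/def2-TZVP//B3LYP-D3(BJ)/def2-SVP raises the barrier, counted from the separated molecules, by 2.0 kcal/mol, both in electronic energy in the gas phase. For the next level in the series, set against B3LYP-D3(BJ)/def2-SVP, M06-2X/6-31G(d)//B3LYP-D3(BJ)/def2-SVP raises the barrier, counted from the separated molecules, by 3.4 kcal/mol, both in electronic energy in the gas phase. For the range-separated member of the series, set against B3LYP-D3(BJ)/def2-SVP, ωB97X-D/def2-SVP//B3LYP-D3(BJ)/def2-SVP raises the barrier, counted from the separated molecules, by 4.8 kcal/mol, both in electronic energy in the gas phase. These statements concern this one saddle point and these levels; nothing is shown by them about which value is to be trusted.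

The absolute values can then be set side by side: with the saddle point and the minima on both sides kept as optimised at B3LYP-D3(BJ)/def2-SVP, the barrier in electronic energy above the separated molecules in the gas phase comes to 5.5 kcal/mol at B3LYP-D3(BJ)/def2-SVP, 7.5 kcal/mol at B3LYP-D3(BJ)/def2-TZVP, 8.9 kcal/mol at M06-2X/6-31G(d), 6.5 kcal/mol at PBE0-D3(BJ)/def2-SVP and 10.2 kcal/mol at ωB97X-D/def2-SVP.

What of the energy of the ring closure as a whole? At the geometry's own level the calculation finds a reaction energy of -45.5 kcal/mol in electronic energy between the separate, relaxed molecules of the two sides at B3LYP-D3(BJ)/def2-SVP in the gas phase. The triple-zeta single points give a reaction energy of -43.1 kcal/mol in electronic energy between the separate, relaxed molecules of the two sides at B3LYP-D3(BJ)/def2-TZVP//B3LYP-D3(BJ)/def2-SVP in the gas phase. Next stands a reaction energy of -58.4 kcal/mol in electronic energy between the separate, relaxed molecules of the two sides at M06-2X/6-31G(d)//B3LYP-D3(BJ)/def2-SVP in the gas phase. The two remaining levels yield a reaction energy of -51.6 kcal/mol in electronic energy between the separate, relaxed molecules of the two sides at PBE0-D3(BJ)/def2-SVP//B3LYP-D3(BJ)/def2-SVP in the gas phase and a reaction energy of -51.8 kcal/mol in electronic energy between the separate, relaxed molecules of the two sides at ωB97X-D/def2-SVP//B3LYP-D3(BJ)/def2-SVP in the gas phase. Outside that comparison, ωB97M-V/def2-TZVP, which benchmarks usually find more accurate, gives this step a reaction energy of -55.3 kcal/mol on the same geometries.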